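Bonds to make in `C[C:9](C)=[C:8]=O.COC[C:2]#[C:3]C>>COC[C:2]1=[C:3](C)[C:8](=O)[C:9]1(C)C`: C9-C2 and C8-C3, two new carbon-carbon bonds. Nothing breaks outright as drawn. C9-C8 drops to a single bond. C3-C2 is drawn triple on the left and double on the right. Reading the atoms off the structures: C9 carries the two methyl groups and C8 carries the oxygen. On the other partner, C2 carries the methoxymethyl group and C3 carries a methyl group. In the product C9 is bonded to C2 and C8 to C3, and the four atoms C2, C3, C8 and C9 make up a four-membered ring. C8 keeps its oxygen as a carbonyl, and C9 keeps both methyl groups.

As drawn, from left to right, this step is a [2+2] cycloaddition of a ketene with an alkyne to a cyclobutenone.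

Note to self on where the structures come from: the saddle point and the minima on both sides were optimised at B3LYP-D3(BJ)/def2-SVP in gas phase. That is the geometry's own level, and every other level below is a single point on those structures. Open questions for this one saddle point: how high is the barrier at each level? What reaction energy does each level give? And how large is the shift of each barrier against the geometry's own level?

Energies are given in electronic energy at B3LYP-D3(BJ)/def2-SVP in the gas phase, unless something else is named, and a barrier is counted from the separated molecules.

Start with the barrier. The calculation puts the saddle point at a 16.5 kcal/mol barrier in electronic energy above the separated molecules at B3LYP-D3(BJ)/def2-SVP in the gas phase. Now the single points, one functional and then one basis set at a time. The first of them comes to a 23.7 kcal/mol barrier in electronic energy above the separated molecules at B3LYP/6-31G(d)//B3LYP-D3(BJ)/def2-SVP in the gas phase. Changing the name of the method next brings a 21.4 kcal/mol barrier in electronic energy above the separated molecules at M06-2X/6-31G(d)//B3LYP-D3(BJ)/def2-SVP in the gas phase. The last single point, with the new basis set, has a 25.0 kcal/mol barrier in electronic energy above the separated molecules at M06-2X/def2-TZVP//B3LYP-D3(BJ)/def2-SVP in the gas phase.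

Now the reaction energies, the two ends of the path with the saddle point left aside. The geometry's own level comes out with a -47.3 kcal/mol reaction energy in electronic energy between the separate, relaxed molecules of the two sides at B3LYP-D3(BJ)/def2-SVP in the gas phase. The same three single points, in the same order, start with a -40.0 kcal/mol reaction energy in electronic energy between the separate, relaxed molecules of the two sides at B3LYP/6-31G(d)//B3LYP-D3(BJ)/def2-SVP in the gas phase. Then comes a -48.2 kcal/mol reaction energy in electronic energy between the separate, relaxed molecules of the two sides at M06-2X/6-31G(d)//B3LYP-D3(BJ)/def2-SVP in the gas phase. Closing the set is a -41.0 kcal/mol reaction energy in electronic energy between the separate, relaxed molecules of the two sides at M06-2X/def2-TZVP//B3LYP-D3(BJ)/def2-SVP in the gas phase.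

Back to the barrier, for the shifts, in the same order of levels. For the first single point, going from B3LYP-D3(BJ)/def2-SVP to B3LYP/6-31G(d)//B3LYP-D3(BJ)/def2-SVP, in electronic energy in the gas phase, raises the barrier, counted from the separated molecules, by 7.2 kcal/mol. For the second, going from B3LYP-D3(BJ)/def2-SVP to M06-2X/6-31G(d)//B3LYP-D3(BJ)/def2-SVP, in electronic energy in the gas phase, raises the barrier, counted from the separated molecules, by 4.9 kcal/mol. And for the third, going from B3LYP-D3(BJ)/def2-SVP to M06-2X/def2-TZVP//B3LYP-D3(BJ)/def2-SVP, in electronic energy in the gas phase, raises the barrier, counted from the separated molecules, by 8.5 kcal/mol.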